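`O=[N+]([O-])c1ccc(-[c:7]2[o:8][c:2](=O)[n:4](C3CC3)[n:9]2)cc1`

Take the bonds C7-O8 and N4-C2 and find them for yourself in this reaction: `O=[N+]([O-])c1ccc(-[c:7]2[o:8][c:2](=O)[n:4](C3CC3)[n:9]2)cc1>>O=[C:2]=[O:8].O=[N+]([O-])c1ccc([C:7]#[N+:9][N-:4]C2CC2)cc1`. As drawn, from left to right, this step is a loss of carbon dioxide from a 1,3,4-oxadiazol-2(3H)-one to a nitrile imine.

What are you looking at on the left? Walk the five-membered ring of the reactant, `O=[c:2]1[o:8][c:7](-c2ccc([N+](=O)[O-])cc2)[n:9][n:4]1C1CC1`, in the order C7, O8, C2, N4, N9, and you are back at C7. Which atom carries what? C2 is a carbonyl carbon: it stands between O8 and N4 and bears an oxygen outside the ring through a double bond. N4 carries a cyclopropyl group and is bonded to N9. C7 stands between O8 and N9, has a double bond to N9, and bears a phenyl ring with a nitro group para to C7.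

What has to happen to that ring? Two bonds break, C7-O8 and N4-C2, and no bond forms between atoms that were apart. Cut the ring at those two places and you have two molecules, `O=[C:2]=[O:8]` and `O=[N+]([O-])c1ccc([C:7]#[N+:9][N-:4]C2CC2)cc1`. What is new in them? In carbon dioxide, C2-O8 rises to a double bond, and C2 now bears two doubly bonded oxygens. In the nitrile imine, C7-N9 rises to a triple bond, N9 bears a formal positive charge and N4 a formal negative charge.

Electronic energies in the gas phase, barriers from the reactant at its lowest located minimum; both levels on geometries from B3LYP-D3(BJ)/def2-SVP. +0.1 kcal/mol: by so much this step's barrier moves from B3LYP/def2-SVP, 55.8 kcal/mol, to B3LYP-D3(BJ)/def2-SVP, 55.9 kcal/mol. The moves of 111 steps computed alike in its class have the median +0.1 kcal/mol; the middle eight tenths reach from -0.3 kcal/mol to +0.2 kcal/mol: this step lies inside that span. In the median the class hardly moves, by +0.1 kcal/mol: what matters is the allowance; the class's median added to the barrier at B3LYP/def2-SVP estimates the barrier at B3LYP-D3(BJ)/def2-SVP for a next step computed alike, 0.4 kcal/mol being the allowance: in eight of ten cases or more a counted step stayed within the allowance. With no median added, this step's two barriers, 55.8 kcal/mol and 55.9 kcal/mol, are 0.1 kcal/mol apart; the sum with the median is 55.9 kcal/mol, 0.0 kcal/mol the distance left: within the allowance. None of the 111 steps counted is this step. B3LYP-D3(BJ)/def2-SVP puts this step's barrier too low: on the same geometries ωB97M-V/def2-TZVP gives 63.2 kcal/mol.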